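What sits on or beside the reacting atoms in `Br[C:2](CCC/[CH:1]=[CH:3]/[CH:9]=[CH2:7])=[CH2:5]>>Br[C@@:2]12CCC[C@H:1]1[CH:3]=[CH:9][CH2:7][CH2:5]2`? C2 carries the bromine and a chain of three methylene groups, and its double bond runs to the methylene end C5. That chain reaches C1, which bears one hydrogen and opens a run of four carbons, C1, C3, C9 and C7, with two double bonds. C7 is a methylene end too. C1-C2 and C7-C5 form as new bonds. C9-C3 rises to a double bond, while C7-C9, C3-C1 and C5-C2 each drop to a single bond. The product as drawn holds a five-membered ring fused to a six-membered ring, with bromine at the fusion. As drawn, from left to right, this step is an intramolecular Diels-Alder reaction. The saddle point at issue has the trans shape.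

What should such a path cost? The forecaster reasoned that the diene must turn s-cis at a small price. It reasoned that the short tether must fold and should need extra twisting on this trans path. It expected the bromine to do little to activate the alkene electronically and to add a small cost at the forming C1-C2 bond. Dispersion between the folded chains should help somewhat. The forecaster concluded that the costs should outweigh that help. And the energy of the whole step? The forecaster reasoned that two pi bonds turning into two sigma bonds should run strongly downhill. It expected the trans junction of the fused product to temper that gain. The count from the fully extended reactant conformer should temper it too.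

Before any figure can be trusted, its terms have to be known. What follows is electronic energy at ωB97M-V/def2-TZVP on geometries from B3LYP-D3(BJ)/def2-SVP in the gas phase, with each barrier counted from the reactant at its lowest located minimum, wherever nothing else is named.

How high is the saddle point, then? The calculation gives a barrier of 28.1 kcal/mol at ωB97M-V/def2-TZVP//B3LYP-D3(BJ)/def2-SVP in the gas phase, in electronic energy, above the reactant at its lowest located minimum. The blind forecast of 27.0 kcal/mol for the barrier in electronic energy above the reactant at its lowest located minimum at ωB97M-V/def2-TZVP//B3LYP-D3(BJ)/def2-SVP in the gas phase turned out 1.1 kcal/mol too low, which counts as a hit.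

Is that bare figure all a molecule has to pay? Even in its lowest state a molecule keeps some vibrational energy, and that remainder is the zero-point energy. Counting it, the climb comes out as a barrier of 29.0 kcal/mol at ωB97M-V/def2-TZVP//B3LYP-D3(BJ)/def2-SVP in the gas phase, in electronic energy with zero-point energy, above the reactant at its lowest located minimum. Enthalpy brings a barrier of 27.6 kcal/mol at ωB97M-V/def2-TZVP//B3LYP-D3(BJ)/def2-SVP in the gas phase, in enthalpy, above the reactant at its lowest located minimum. What of free energy? The calculation arrives at a barrier of 32.4 kcal/mol at ωB97M-V/def2-TZVP//B3LYP-D3(BJ)/def2-SVP in the gas phase, in free energy (harmonic, 1 atm), above the reactant at its lowest located minimum. On the geometry's own level, the barrier, counted from the reactant at its lowest located minimum, rises by 4.3 kcal/mol when free energy (harmonic, 1 atm) takes the place of electronic energy at B3LYP-D3(BJ)/def2-SVP in the gas phase. And the low modes? Their treatment gives a barrier of 31.2 kcal/mol at ωB97M-V/def2-TZVP//B3LYP-D3(BJ)/def2-SVP in the gas phase, in free energy (low modes after Grimme, 1 atm), above the reactant at its lowest located minimum. The standard state remains to be checked, and there the calculation has a barrier of 32.4 kcal/mol at ωB97M-V/def2-TZVP//B3LYP-D3(BJ)/def2-SVP in the gas phase, in free energy (harmonic, 1 M), above the reactant at its lowest located minimum and a barrier of 31.2 kcal/mol at ωB97M-V/def2-TZVP//B3LYP-D3(BJ)/def2-SVP in the gas phase, in free energy (low modes after Grimme, 1 M), above the reactant at its lowest located minimum.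

How much rests on the method? Level after level on the same structures (the saddle point and the minima on both sides, from B3LYP-D3(BJ)/def2-SVP), the barrier in electronic energy above the reactant at its lowest located minimum in the gas phase reads 23.4 kcal/mol at B3LYP-D3(BJ)/def2-SVP, 26.4 kcal/mol at B3LYP-D3(BJ)/def2-TZVP, 25.2 kcal/mol at M06-2X/6-31G(d), 23.2 kcal/mol at PBE0-D3(BJ)/def2-TZVP and 28.1 kcal/mol at ωB97M-V/def2-TZVP. Taken singly, going from B3LYP-D3(BJ)/def2-SVP to B3LYP-D3(BJ)/def2-TZVP//B3LYP-D3(BJ)/def2-SVP, in electronic energy in the gas phase, raises the barrier, counted from the reactant at its lowest located minimum, by 3.0 kcal/mol. Likewise, going from B3LYP-D3(BJ)/def2-SVP to M06-2X/6-31G(d)//B3LYP-D3(BJ)/def2-SVP, in electronic energy in the gas phase, raises the barrier, counted from the reactant at its lowest located minimum, by 1.8 kcal/mol. Going from B3LYP-D3(BJ)/def2-SVP to PBE0-D3(BJ)/def2-TZVP//B3LYP-D3(BJ)/def2-SVP, in electronic energy in the gas phase, moves the barrier, counted from the reactant at its lowest located minimum, by 0.2 kcal/mol: the two values count as about the same.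

Where does the step lead? The step has a reaction energy of -36.5 kcal/mol at ωB97M-V/def2-TZVP//B3LYP-D3(BJ)/def2-SVP in the gas phase, in electronic energy, between the reactant and the product, each at its lowest located minimum. The blind forecast of -36.0 kcal/mol for the reaction energy in electronic energy between the reactant and the product, each at its lowest located minimum at ωB97M-V/def2-TZVP//B3LYP-D3(BJ)/def2-SVP in the gas phase turned out 0.5 kcal/mol too high, which counts as a hit. The path has a reaction energy of -40.2 kcal/mol at ωB97M-V/def2-TZVP//B3LYP-D3(BJ)/def2-SVP in the gas phase, in electronic energy, between the minima at the two ends of the path. The same path shows a reaction energy of -36.7 kcal/mol at B3LYP-D3(BJ)/def2-SVP in the gas phase, in electronic energy, between the minima at the two ends of the path.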